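`CC[C:2]1=[C:3](OC)[C@H:5]2CC[C@@H:4]1[C:1]2=[O:9]>>CC[C:2]1=[CH:4]CC[CH:5]=[C:3]1OC.[C-:1]#[O+:9]`

`COC(=O)C[C:2]1=[C:3](OC)[C@H:5]2CC[C@@H:4]1[C:1]2=[O:9]>>COC(=O)C[C:2]1=[CH:4]CC[CH:5]=[C:3]1OC.[C-:1]#[O+:9]`

One class holds both reactions shown: taken from left to right as drawn, either one is a cheletropic loss of carbon monoxide from a cyclic ketone to a diene.

The ethyl member and the (methoxycarbonyl)methyl member share one bridged ketone core, and both give carbon monoxide on the right-hand side. On the left-hand side of each reaction stands one molecule: a six-membered carbon ring spanned by a one-carbon carbonyl bridge. The bridge carbon is C1, its oxygen is O9, and C1 is tied to the ring carbons C4 and C5. The ring double bond joins C2 and C3, with C2 bonded to C4 and C3 bonded to C5. On the right-hand side of each reaction stand two molecules: a six-membered ring diene, and carbon monoxide made up of C1 and O9. For both reactions, the drawing reads the same way. C5-C1 and C4-C1 break. C2-C4 rises to a double bond, and C5-C3 rises to a double bond. C3-C2 drops to a single bond. C1-O9 rises to a triple bond, drawn with a formal negative charge on C1 and a formal positive charge on O9. The one changed group is the substituent on C2: an ethyl group in the ethyl member, a (methoxycarbonyl)methyl group in the (methoxycarbonyl)methyl member. On each side of each reaction, that group stands directly on C2, an atom whose bonds change. In the (methoxycarbonyl)methyl member, a methylene carbon links the ester group to C2.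

Either member's reaction energy is a difference between the separate, relaxed molecules of the two sides: right-hand side less left-hand side; two reaction energies within 1.0 kcal/mol of each other are too close to call; otherwise the more negative one is named as the lower; the structures of reactants and products were optimised once, at B3LYP-D3(BJ)/def2-SVP, and both levels use them; neither the kind of energy nor the medium changes: each number is an electronic reaction energy in the gas phase.

For the reaction energy at B3LYP-D3(BJ)/def2-SVP the calculation returns 7.8 kcal/mol for the ethyl member and 9.0 kcal/mol for the (methoxycarbonyl)methyl member, so that the ethyl member lies 1.2 kcal/mol lower.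

At ωB97M-V/def2-TZVP the ethyl member shows a reaction energy of 4.5 kcal/mol, the (methoxycarbonyl)methyl member one of 5.0 kcal/mol; the two differ by 0.5 kcal/mol: too close to call.

Run the (methoxycarbonyl)methyl member's reaction forwards and the ethyl member's backwards, on paper: the energy of that exchange is the (methoxycarbonyl)methyl member's reaction energy less the ethyl member's.

The step from B3LYP-D3(BJ)/def2-SVP to ωB97M-V/def2-TZVP changes the reaction energy of the ethyl member by -3.3 kcal/mol and that of the (methoxycarbonyl)methyl member by -4.0 kcal/mol: the difference goes from +1.2 kcal/mol to +0.5 kcal/mol, a change of 0.7 kcal/mol.

Within the class (320 counted pairs from 264 reactions), the median shift of a reaction energy is 4.5 kcal/mol in size, the median change of a difference 0.5 kcal/mol; eight in ten differences change by 1.1 kcal/mol or less; a lower member is named at B3LYP-D3(BJ)/def2-SVP in 192 pairs; at ωB97M-V/def2-TZVP that member stays lower in 148, gives way in none, and the call is too close in 44; that count includes this pair.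

If the pair is a new one of this class, no correction is applied: the difference at B3LYP-D3(BJ)/def2-SVP is taken over at ωB97M-V/def2-TZVP, and eight times out of ten that misses by 1.1 kcal/mol or less; the ranking is kept in 148 of 192 ranked pairs; the 0.5 kcal/mol of a difference compares with 4.5 kcal/mol for a reaction energy on its own: at least double; whether either level is right in itself, these counts do not say.

The rule, applied to this pair, misses by 0.7 kcal/mol, within the 1.1 kcal/mol allowed; and a ranking is possible at B3LYP-D3(BJ)/def2-SVP (the ethyl member lower) but not at ωB97M-V/def2-TZVP.

How often such an estimate holds was counted on some computed cases of the class; for further cases it may hold less often.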